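Notes to self on the fragmentation of `C=[CH:4][N:3](O)[O:9][CH3:8]`, starting with what the forecaster thought on seeing the structures. The forecaster reasoned that this would be a cyclic hydrogen shift tied to a fragmentation. It reasoned that the atoms C4, N3, O9, C8 and H8 would make up a five-membered loop for the transfer. To the forecaster such a loop should be poorly aligned for passing a hydrogen across, and that alone should push the barrier up.

The whole change, with labels: `C=[CH:4][N:3](O)[O:9][CH3:8]>>O/[N:3]=[O+:9]/[CH2-:8].C=[CH2:4]`. Reading only the drawing: H8 starts on the methyl carbon C8, which hangs on O9, and O9 is bonded to N3. N3 also carries a hydroxyl group and the vinyl carbon C4. C8-H8 breaks, C4-H8 forms, and N3-C4 breaks. What comes off is ethylene, `C=C`, and what stays is `[CH2-:8]/[O+:9]=[N:3]/O`, drawn with a negative formal charge on C8 and a positive one on O9.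

The second line of the forecast went through the products. The forecaster judged that the charge-separated fragment should be poorly stabilised with nothing around it. It reasoned that neither the hydroxyl group nor the neighbouring double bond would spread the negative charge on carbon well, but it was mistaken about the double bond, which in this 1,3-dipole delocalises that charge onto N3. The forecaster concluded that the products should lie high above the reactant, so that the transition state would look like them. From that it expected H8 to sit closer to C4 than to C8 at the saddle point. The forecaster pictured the forming bond as stretched only a bit beyond its final value, while it expected the breaking bond to be clearly elongated. For the barrier, the forecaster thought the cost of the awkward hydrogen shift would stack on the penalty for making the charged fragment, and it expected the result to lie above that of an ordinary retro-ene.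

Now the calculation, geometry first. The reference points for the hydrogen are C8-H8 at 1.10 Å at the reactant end of the path and C4-H8 at 1.09 Å at the product end of the path. The optimised saddle point has C4-H8 at 1.22 Å at the transition state. On this bond, the forecast of 1.35 Å for C4-H8 was 0.13 Å too long, which counts as a hit. The other side of the transfer shows C8-H8 at 1.59 Å. The forecast of 1.45 Å for C8-H8 was 0.14 Å too short, which counts as a hit. The link between nitrogen and the vinyl carbon goes from N3-C4 at 1.43 Å at the reactant end of the path to N3-C4 at 2.04 Å at the transition state. The saddle point carries a single imaginary frequency of 609i cm-1, and of the stretching of the three forming and breaking bonds in the imaginary mode, C8-H8 makes up 61%.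

How far along is each bond? A convention to remember: by bond order is meant the Wiberg bond order in the IAO basis, by charge the IAO charge, at B3LYP-D3(BJ)/def2-SVP. In those terms C4-H8 has made 69% of its change in bond order at the transition state, and C8-H8 has made 69% of its change in bond order. For the third bond, N3-C4 has made 59% of its change in bond order. Averaging, the three forming and breaking bonds have made 66% of their change in bond order on average. Also worth noting that along the path the bonds change in one stage. Regarding where the saddle point sits, the blind forecast that the transition state would be late holds: the saddle point is late.

Charges, for my own later reference, reactant beside saddle point. The vinyl carbon has a charge of -0.03 e on C4 at the reactant end of the path and then a charge of -0.19 e on C4 at the transition state. The methyl carbon has a charge of -0.17 e on C8 at the reactant end of the path and then a charge of -0.17 e on C8 at the transition state.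

Energies come at the end. The convention: what follows is electronic energy at ωB97M-V/def2-TZVP on geometries from B3LYP-D3(BJ)/def2-SVP in the gas phase wherever nothing else is named, with each barrier counted from the minimum at the reactant end of the path. Between the two ends the calculation finds a 57.1 kcal/mol reaction energy in electronic energy between the minima at the two ends of the path at ωB97M-V/def2-TZVP//B3LYP-D3(BJ)/def2-SVP in the gas phase. For the climb itself, two other functionals are on hand: a barrier of 70.4 kcal/mol in electronic energy above the minimum at the reactant end of the path at B3LYP-D3(BJ)/def2-SVP in the gas phase, and a barrier of 80.8 kcal/mol in electronic energy above the minimum at the reactant end of the path at M06-2X/def2-TZVP//B3LYP-D3(BJ)/def2-SVP in the gas phase. The reference value for these notes is a barrier of 80.5 kcal/mol in electronic energy above the minimum at the reactant end of the path at ωB97M-V/def2-TZVP//B3LYP-D3(BJ)/def2-SVP in the gas phase. Against that number, the blind forecast of 68.0 kcal/mol for the barrier in electronic energy above the minimum at the reactant end of the path at ωB97M-V/def2-TZVP//B3LYP-D3(BJ)/def2-SVP in the gas phase was 12.5 kcal/mol too low.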